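`COC(=O)C[N+:3](=[CH2:7])[O-:2].CC(=O)[C:6](C)=[CH2:9]`

Bonds to make: C7-C6 and O2-C9. Bonds to lose outright: none as drawn, while C7-N3 drops to a single bond and C6-C9 drops to a single bond. The reaction as drawn, for my own reference: `COC(=O)C[N+:3](=[CH2:7])[O-:2].CC(=O)[C:6](C)=[CH2:9]>>COC(=O)C[N:3]1[CH2:7][C@:6](C)(C(C)=O)[CH2:9][O:2]1`.

Now partner by partner. In `COC(=O)C[N+:3](=[CH2:7])[O-:2]`, N3 has a formal plus charge and O2 a formal minus charge. The methylene carbon C7 is double-bonded to N3, and N3 also carries a side chain of one methylene group ending in the ester group. In `CC(=O)[C:6](C)=[CH2:9]`, the double bond runs from C6 to the methylene end C9, and C6 also carries a methyl group and the acetyl group. As drawn, from left to right, this step is a 1,3-dipolar cycloaddition of a nitrone to an alkene.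

The product is `COC(=O)C[N:3]1[CH2:7][C@:6](C)(C(C)=O)[CH2:9][O:2]1`. Reading round its ring from N3 gives C7, C6, C9, O2 and back to N3, a ring of five atoms. Both formal charges are gone. C6 now has four carbon neighbours: C7, C9, the methyl carbon and the carbonyl carbon of the acetyl group, and it is drawn as a stereocentre. C7 sits between N3 and C6, and C9 sits between C6 and O2. O2 stays bonded to N3 as drawn. The ester side chain stays on N3, and the acetyl group stays on C6.

What the drawings leave open is the energy along the way and where the top of the path lies. Conventions for these notes come next. The setting, unless another is named: electronic energy, B3LYP-D3(BJ)/def2-SVP, the gas phase, with a barrier measured from the complex of the two partners. By bond order is meant the Wiberg bond order in the IAO basis, by charge the IAO charge.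

The atoms to watch are C7 with C6 and O2 with C9. 23% of the way along the stretch of the path in which the bonds change, the electronic energy at B3LYP-D3(BJ)/def2-SVP in the gas phase lies 6.6 kcal/mol above the complex of the two partners; C7-C6 measures 2.58 Å (bond order 0.10), O2-C9 measures 2.22 Å (0.20).

How high is the top of the climb? The calculation gives a barrier of 10.6 kcal/mol at B3LYP-D3(BJ)/def2-SVP in the gas phase, in electronic energy, above the complex of the two partners. Beside it stands a barrier of 12.7 kcal/mol at ωB97M-V/def2-TZVP//B3LYP-D3(BJ)/def2-SVP in the gas phase, in electronic energy, above the complex of the two partners.

Where does the transition state lie? 51% of the stretch of the path in which the bonds change lies before the transition state. Judged by how far the bond changes have come, the transition state is early. Along the path the bonds change in one stage.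

Now C7 with C6 and O2 with C9 once more. 97% of the way along the stretch of the path in which the bonds change, the electronic energy at B3LYP-D3(BJ)/def2-SVP in the gas phase lies 13.0 kcal/mol below the complex of the two partners; C7-C6 measures 1.73 Å (bond order 0.84), O2-C9 measures 1.49 Å (0.91). At 97% of that stretch the path is not yet at its end: the energy there lies 6.7 kcal/mol above the minimum at the product end of the path. The step comes to a reaction energy of -19.7 kcal/mol at B3LYP-D3(BJ)/def2-SVP in the gas phase, in electronic energy, between the minima at the two ends of the path.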